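`C[CH:8]=[N+:6]=[N-:3].C[C:2](C)=[CH:7]C1CCC1`

The bonds we have to make are C8-C2 and N3-C7, and we read them off the whole reaction as drawn, `C[CH:8]=[N+:6]=[N-:3].C[C:2](C)=[CH:7]C1CCC1>>C[C@@H:8]1[N:6]=[N:3][C@H:7](C2CCC2)[C:2]1(C)C`. C8 is the diazo carbon, with one methyl group and one hydrogen on it. N3 is the terminal nitrogen of the diazo unit, and N6 stands between it and C8. N6 carries the formal positive charge and N3 the formal negative one; the product carries neither. On the other partner, C2 bears two methyl groups, and C7 bears a hydrogen and the cyclobutyl ring. Nothing is drawn as broken outright: C8-N6 drops to a single bond, and C2-C7 drops to a single bond. As drawn, from left to right, this step is a 1,3-dipolar cycloaddition of a diazo compound to an alkene. We trace the atoms round the board, and the product ring runs through C8, N6, N3, C7 and C2, five atoms as drawn, with the cyclobutyl ring on C7 and the methyl group on C8.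

That much we get from the drawing alone. The energies we cannot read off the board. How high is the saddle point between these two partners? How far does that height differ from one level of theory to the next? And how much energy lies between the two sides of the equation? We fix the ground rules now: the saddle point and the minima on both sides are optimised at B3LYP-D3(BJ)/def2-SVP, and every other level here is a single point on those geometries. What follows is electronic energy at B3LYP-D3(BJ)/def2-SVP in the gas phase, with each barrier counted from the separated molecules, wherever nothing else is named.

We start by changing the basis set and keeping the functional. From B3LYP-D3(BJ)/def2-SVP to B3LYP-D3(BJ)/6-31G(d)//B3LYP-D3(BJ)/def2-SVP the barrier, counted from the separated molecules, moves by 1.0 kcal/mol: the two values count as about the same; both barriers are in electronic energy in the gas phase. Now we keep the basis set and change the functional. From B3LYP-D3(BJ)/def2-SVP to PBE0-D3(BJ)/def2-SVP//B3LYP-D3(BJ)/def2-SVP the barrier, counted from the separated molecules, moves by 0.0 kcal/mol: the two values count as about the same; both barriers are in electronic energy in the gas phase. Then we change both the functional and the basis set. From B3LYP-D3(BJ)/def2-SVP to ωB97X-D/6-311+G(d,p)//B3LYP-D3(BJ)/def2-SVP the barrier, counted from the separated molecules, rises by 3.3 kcal/mol; both barriers are in electronic energy in the gas phase.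

With the shifts on the board, we turn to the heights themselves, level by level, in the same order. With the saddle point and the minima on both sides kept as optimised at B3LYP-D3(BJ)/def2-SVP, the barrier in electronic energy above the separated molecules in the gas phase comes to 14.0 kcal/mol at B3LYP-D3(BJ)/def2-SVP, 13.0 kcal/mol at B3LYP-D3(BJ)/6-31G(d), 14.0 kcal/mol at PBE0-D3(BJ)/def2-SVP and 17.3 kcal/mol at ωB97X-D/6-311+G(d,p).

Now the other end of the path. For the step from `CC=[N+]=[N-]` and `CC(C)=CC1CCC1` to `C[C@@H]1N=N[C@H](C2CCC2)C1(C)C` we write down a reaction energy that comes to -34.1 kcal/mol in electronic energy between the separate, relaxed molecules of the two sides at B3LYP-D3(BJ)/def2-SVP in the gas phase. Next on the board comes a reaction energy that comes to -36.7 kcal/mol in electronic energy between the separate, relaxed molecules of the two sides at B3LYP-D3(BJ)/6-31G(d)//B3LYP-D3(BJ)/def2-SVP in the gas phase. Beside it we write a reaction energy that comes to -41.9 kcal/mol in electronic energy between the separate, relaxed molecules of the two sides at PBE0-D3(BJ)/def2-SVP//B3LYP-D3(BJ)/def2-SVP in the gas phase. The board closes with a reaction energy that comes to -41.3 kcal/mol in electronic energy between the separate, relaxed molecules of the two sides at ωB97X-D/6-311+G(d,p)//B3LYP-D3(BJ)/def2-SVP in the gas phase.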